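`CC(=O)Oc1cc[c:6]([N:3]=[N+:9]=[N-:7])[n:5]c1`

The one bond that has to be made is N5-N7, and you can find it in the reaction as drawn: `CC(=O)Oc1cc[c:6]([N:3]=[N+:9]=[N-:7])[n:5]c1>>CC(=O)Oc1cc[c:6]2[n:3][n:9][n:7][n:5]2c1`. Nothing here has to be broken outright. Let me walk you round the left-hand structure. The ring is a pyridine, N5 is its ring nitrogen, and C6 is the ring carbon next to N5. C6 carries the azide chain, which runs from N3 through N9 to N7. N9 bears the formal positive charge and N7 the formal negative charge. The ester group stands on another ring carbon, carries no label and keeps all its bonds.

Now the right-hand structure. What has happened to the chain? Its far end, N7, is joined to N5, and the formal charges of the chain are gone. Count the atoms of the new ring in the drawn product and you get five, fused to the six-membered ring of the pyridine.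

The step drawn here, read from left to right, is an azide-tetrazole ring closure.

Two more bonds belong on your list, and for these you need computed numbers. Bond orders are Wiberg bond orders in the IAO basis. C6-N3 and N9-N7 are the two other bonds whose order changes in the calculation.

So what is open? Where on the path does the transition state lie? How high is it? How many stages does the path have? You will want energies for these, so fix the convention now. What follows is electronic energy at B3LYP-D3(BJ)/def2-SVP in the gas phase wherever nothing else is named, with each barrier counted from the minimum at the reactant end of the path.

Which atoms do you watch as you go along the path? Watch N5 and N7, the pair that has to end up bonded, and read their distance and bond order at each point.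

At 3% of the stretch of the path in which the bonds change the electronic energy at B3LYP-D3(BJ)/def2-SVP in the gas phase is 14.7 kcal/mol above the minimum at the reactant end of the path, with N5-N7 at 2.43 Å (bond order 0.10).

Where does the transition state lie? The transition state comes at 48% of the stretch of the path in which the bonds change, and judged by how far the bond changes have come, the transition state is early.

Now read the same pair of atoms again, this time at the top of the climb.

At 48% of the stretch of the path in which the bonds change the electronic energy at B3LYP-D3(BJ)/def2-SVP in the gas phase is 20.6 kcal/mol above the minimum at the reactant end of the path, with N5-N7 at 1.98 Å (bond order 0.45).

How high is that climb? The calculation finds a barrier in electronic energy above the minimum at the reactant end of the path at B3LYP-D3(BJ)/def2-SVP in the gas phase that comes to 20.6 kcal/mol, beside a barrier in electronic energy above the minimum at the reactant end of the path at ωB97M-V/def2-TZVP//B3LYP-D3(BJ)/def2-SVP in the gas phase that comes to 20.0 kcal/mol.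

And the number of stages? The path has a single stage.

Keep your eye on the new bond as you pass the top. N5-N7 reaches half of its change at 60% of the stretch of the path in which the bonds change.

What do N5 and N7 look like at the far side of the stretch? Take one more reading of the pair.

At 99% of the stretch of the path in which the bonds change the electronic energy at B3LYP-D3(BJ)/def2-SVP in the gas phase is 5.6 kcal/mol above the minimum at the reactant end of the path, with N5-N7 at 1.42 Å (bond order 1.12).

The point at 99% of that stretch is not the path's end: its energy stands 4.4 kcal/mol above the minimum at the product end of the path.

The calculation finds a 1.2 kcal/mol reaction energy in electronic energy between the minima at the two ends of the path at B3LYP-D3(BJ)/def2-SVP in the gas phase. B3LYP-D3(BJ)/def2-SVP puts this step's reaction energy too high: on the same geometries ωB97M-V/def2-TZVP gives -4.8 kcal/mol. In electronic energy the step is therefore downhill, not uphill.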